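The bonds to be made and broken in `CC[C:5](=O)[N:9](C)/[CH:6]=[N:4]/c1ccoc1>>CC[C:5](=O)[N:4](c1ccoc1)/[CH:6]=[N:9]/C` are C5-N4, which forms, and C5-N9, which breaks. The step drawn here, read from left to right, is a 1,3-shift of an acyl group between the two nitrogens of an amidine. The reactant `CC[C:5](=O)[N:9](C)/[CH:6]=[N:4]/c1ccoc1` is an amidine that carries its acyl group on N9. C5 is the carbonyl carbon of a propanoyl group: it holds the carbonyl oxygen, an ethyl group and N9. N9 also bears a methyl group and is singly bonded to C6. C6 carries one hydrogen and is doubly bonded to N4, and N4 bears a furan ring, joined through a ring carbon that is not adjacent to the ring oxygen. The reacting atoms C5, N9, C6 and N4 thus place the acyl carbon on one end of a nitrogen-carbon-nitrogen unit, with the free nitrogen N4 at the other end. In the product `CC[C:5](=O)[N:4](/[CH:6]=[N:9]/C)c1ccoc1`, N4 bears the propanoyl group, the furan ring and C6. N9-C6 rises to a double bond and C6-N4 drops to a single bond, and N9 is left with the methyl group and C6. Electronic energies in the gas phase, barriers from the reactant at its lowest located minimum; both levels on geometries from B3LYP-D3(BJ)/def2-SVP. From B3LYP-D3(BJ)/def2-SVP to B3LYP-D3(BJ)/def2-TZVP this step's barrier goes from 40.8 kcal/mol to 39.9 kcal/mol: by -0.9 kcal/mol. In its class, 86 steps computed alike, the same change comes to +0.1 kcal/mol in the median and to between -0.5 kcal/mol and +1.0 kcal/mol in eight of ten: this step lies under the lower end of that span. The class's median move, +0.1 kcal/mol, is slight, and the allowance is what counts; for a next step computed alike, put the B3LYP-D3(BJ)/def2-TZVP barrier at the B3LYP-D3(BJ)/def2-SVP barrier plus the class's median, allowance 0.9 kcal/mol: of the steps counted, eight of ten or more bear that out. With nothing added this step's barriers at B3LYP-D3(BJ)/def2-SVP and at B3LYP-D3(BJ)/def2-TZVP lie 0.9 kcal/mol apart; the sum comes to 40.9 kcal/mol with the median, 1.0 kcal/mol away: outside the allowance; for this one step adding the median widens the miss. This step is itself among the 86 steps counted.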